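Two structures are compared, `C=[C:3]([CH:8]=O)/[N:6]=[N:4]/C` and `C=[C:3](/[N:6]=[N:4]/C)[C:8](N)=O`. In both, C3 carries a methylene end, the azo nitrogen N6 and the carbonyl carbon C8, while the second azo nitrogen, N4, carries a methyl group. C8 bears the carbonyl oxygen and one further group: a hydrogen in the hydrogen member, an amino group in the amino member. The hydrogen member reacts as `C=[C:3](/[N:6]=[N:4]/C)[CH:8]=O>>C=[C:3]=[N:6][N:4](C)[CH:8]=O`, the amino member as `C=[C:3](/[N:6]=[N:4]/C)[C:8](N)=O>>C=[C:3]=[N:6][N:4](C)[C:8](N)=O`. C8-N4 forms and C3-C8 breaks, while C3-N6 rises to a double bond and N6-N4 drops to a single bond; at the transition state the reacting atoms form a ring of four atoms. The varied group therefore stands directly on the atom that changes its partner.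

The forecaster pictured the migration as the transfer of an acyl group between nucleophiles. It reasoned that this transfer should be easiest at an electron-poor carbonyl carbon with no donor beside it. The forecaster expected the amino lone pair to feed C8 and to lose its overlap with the carbonyl at the transition state. It concluded that the hydrogen member should migrate more easily. The forecaster also guessed a figure for the gap between the two barriers.

What follows is electronic energy at ωB97M-V/def2-TZVP on geometries from B3LYP-D3(BJ)/def2-SVP in the gas phase wherever nothing else is named, with each barrier counted from the minimum at the reactant end of the path. The blind forecast that the hydrogen member would have the lower barrier holds: the barrier in electronic energy above the minimum at the reactant end of the path at ωB97M-V/def2-TZVP//B3LYP-D3(BJ)/def2-SVP in the gas phase for the amino member, 63.8 kcal/mol, is higher than that for the hydrogen member, 49.0 kcal/mol. On the size of the gap, the blind forecast of 4.0 kcal/mol for the gap by which the hydrogen member would lie below the other, both barriers taken in electronic energy above the minimum at the reactant end of the path at ωB97M-V/def2-TZVP//B3LYP-D3(BJ)/def2-SVP in the gas phase, came out 10.8 kcal/mol too small. Read from one member to the other, the barrier in electronic energy above the minimum at the reactant end of the path at ωB97M-V/def2-TZVP//B3LYP-D3(BJ)/def2-SVP in the gas phase of the amino member lies 14.8 kcal/mol above that of the hydrogen member.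

At the transition states, bond orders are Wiberg bond orders in the IAO basis, at B3LYP-D3(BJ)/def2-SVP. One bond to ask about is the one that C8 leaves, labelled C3-C8 in the hydrogen member and C8-C3 in the amino member. The share of its change in bond order that C3-C8 has made at the transition state of the hydrogen member, 47%, is smaller than the share of its change in bond order that C8-C3 has made at the transition state of the amino member, 56%. C8-N4 is the other bond to ask about. The two members are about the same in the mean share of their change in bond order that the two forming and breaking bonds have made and the share of its change in bond order that C8-N4 has made, all at the transition state. As for how evenly the bonds change, the synchronicity at the transition state of the amino member, 0.92, is larger than that at the transition state of the hydrogen member, 0.82. Each path ends at its product, `C=C=NN(C)C=O` for the hydrogen member and `C=C=NN(C)C(N)=O` for the amino member. The reaction energy in electronic energy between the minima at the two ends of the path at ωB97M-V/def2-TZVP//B3LYP-D3(BJ)/def2-SVP in the gas phase for the amino member, 7.1 kcal/mol, is higher than that for the hydrogen member, -2.0 kcal/mol. The geometry method comes to a barrier for the hydrogen member of 45.3 kcal/mol in electronic energy above the minimum at the reactant end of the path at B3LYP-D3(BJ)/def2-SVP in the gas phase. For the other member it comes to a barrier for the amino member of 62.9 kcal/mol in electronic energy above the minimum at the reactant end of the path at B3LYP-D3(BJ)/def2-SVP in the gas phase.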